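One bond has to form and one has to break in `C/[N:1]=[C:6](\C)[O:3][c:4]1cccc(Br)c1>>C[N:1]([C:6](C)=[O:3])[c:4]1cccc(Br)c1`: C4-N1 forms and C4-O3 breaks. The step drawn here, read from left to right, is a Chapman rearrangement.

Start with the left side. The reactant is an aryl imidate. Its central carbon, C6, carries a methyl group, a double bond to N1 and a single bond to O3. N1 carries a methyl group of its own and has no bond to the aryl group yet. O3 links C6 to C4, with a single bond to each. C4 is the ring carbon that holds the oxygen.

The aryl group is a benzene ring with one bromine on it. That bromine stands meta to the carbon that carries the oxygen, and the two ring carbons right beside that carbon each carry a hydrogen. The remaining ring positions carry hydrogens as well, four ring hydrogens in all. Neither the reactant nor the product bears a formal charge on any atom.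

Now the right side. The product is a tertiary amide, an isomer of the reactant with the same atoms in a new arrangement. N1 now holds three groups by single bonds: its methyl group, the aryl group through C4, and C6. O3 has lost its link to the ring and is the carbonyl oxygen on C6. C6 keeps its methyl group, and with O3 it makes up an acetyl group on N1.

Reading across the arrow, the aryl group moves from oxygen to nitrogen in this one step, and C4 is the carbon that changes partner. The bromine and the ring hydrogens stay where they are on the ring. The methyl groups on N1 and C6 stay on their atoms too. O3-C6 rises to a double bond, and C6-N1 drops to a single bond. The atoms at work are C4, O3, C6 and N1, joined in that order in the reactant, with C4 joined to N1 in the product.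

Energies are electronic, at B3LYP-D3(BJ)/def2-SVP in the gas phase, counted from the minimum at the reactant end of the path; how far a bond has come means the share made of its change in Wiberg bond order between the path's two ends. This step's barrier is 39.6 kcal/mol and its reaction energy -18.9 kcal/mol. The saddle point has C4-N1 at 1.81 Å (bond order 0.52) and C4-O3 at 1.68 Å (bond order 0.59). At the saddle point the two forming and breaking bonds have come 45% of their way on the mean; its class, 144 steps computed alike, has a median of 46%, with eight of ten from 45% to 47%: this step lies at the lower edge of that span, within a point of its end. Of these steps the half with a reaction energy of -18.8 kcal/mol or under has its saddle points at a median of 46%, the other half at 46%: within a point of each other: in this class the two halves do not part; this step is of the more downhill half. Three classes computed alike, in the order of their median reaction energies, each with that median and with the median of how far the bonds have come at its saddle points: a reduction of a carbonyl group by a borane (hydride from boron to carbon), 156 steps: -41.2 kcal/mol, 31%; this step's class, 144 steps: -18.8 kcal/mol, 46%; a [1,5]-sigmatropic hydrogen shift, 648 steps: -1.4 kcal/mol, 49%. A next step of this step's class has one point to allow for around the class's median: eight of ten or more of its steps keep within that.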